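Two bonds are at stake in `C[C:9]#[N+:7][CH-:4]/[C:10](C)=[C:6](/c1ccc(C#N)cc1)[CH3:5]>>C/[CH:9]=[N:7]/[CH:4]=[C:10](/C)[C:6](c1ccc(C#N)cc1)=[CH2:5]`. H5-C9 forms. H5-C5 breaks.

As drawn, from left to right, this step is a [1,6] shift of hydrogen from a methyl group, cis to the dipole on the far carbon of the vinyl group, to the nitrile carbon of a C-vinyl nitrile ylide, giving a 2-azatriene.

What has to happen along the way between those two bonds? H5 starts on C5, a methyl carbon attached to C6, and ends on C9, which carries a methyl group of its own and stands in a triple bond to N7. The chain from C5 through C6, C10, C4 and N7 to C9 holds six atoms. C6 bears the cyanophenyl group and C10 a methyl group, while the formal charges stand on N7, positive, and C4, negative. The product as drawn has no formal charges: C5-C6 rises to a double bond, C6-C10 drops to a single bond, C10-C4 rises to a double bond and N7-C9 drops to a double bond.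

Where does the path come from? The saddle point and the minima on both sides were optimised at B3LYP-D3(BJ)/def2-SVP, and each of the other levels is a single point on those geometries. What does each of those levels do to the barrier for carrying H5 across from C5 to C9, and how high is that barrier at each of them?

Any energy needs its convention: here the level is B3LYP-D3(BJ)/def2-SVP in the gas phase, energies are told in electronic energy and a barrier is measured from the reactant at its lowest located minimum, save where something else is named.

Now the effect of changing level, taken one level at a time. To begin with, from B3LYP-D3(BJ)/def2-SVP to ωB97M-V/def2-TZVP//B3LYP-D3(BJ)/def2-SVP the barrier, counted from the reactant at its lowest located minimum, rises by 2.2 kcal/mol; both barriers are in electronic energy in the gas phase. Keeping the basis set of that level and turning to another functional, from B3LYP-D3(BJ)/def2-SVP to ωB97X-D/def2-TZVP//B3LYP-D3(BJ)/def2-SVP the barrier, counted from the reactant at its lowest located minimum, rises by 1.8 kcal/mol; both barriers are in electronic energy in the gas phase. Keeping that functional and turning to another basis set, from B3LYP-D3(BJ)/def2-SVP to ωB97X-D/6-311+G(d,p)//B3LYP-D3(BJ)/def2-SVP the barrier, counted from the reactant at its lowest located minimum, rises by 1.1 kcal/mol; both barriers are in electronic energy in the gas phase.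

How high, then, is the barrier itself? The calculation assigns the passage of H5 from C5 to C9 an 11.6 kcal/mol barrier at B3LYP-D3(BJ)/def2-SVP in the gas phase, in electronic energy, above the reactant at its lowest located minimum. Among the single points, the opening entry is a 13.8 kcal/mol barrier at ωB97M-V/def2-TZVP//B3LYP-D3(BJ)/def2-SVP in the gas phase, in electronic energy, above the reactant at its lowest located minimum. Next in the same order stands a 13.4 kcal/mol barrier at ωB97X-D/def2-TZVP//B3LYP-D3(BJ)/def2-SVP in the gas phase, in electronic energy, above the reactant at its lowest located minimum. The series closes with a 12.7 kcal/mol barrier at ωB97X-D/6-311+G(d,p)//B3LYP-D3(BJ)/def2-SVP in the gas phase, in electronic energy, above the reactant at its lowest located minimum.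

What remains is how the two ends of the step stand against each other. The optimised minima give a -21.6 kcal/mol reaction energy at B3LYP-D3(BJ)/def2-SVP in the gas phase, in electronic energy, between the reactant and the product, each at its lowest located minimum. The single points, in the same order, open with a -27.4 kcal/mol reaction energy at ωB97M-V/def2-TZVP//B3LYP-D3(BJ)/def2-SVP in the gas phase, in electronic energy, between the reactant and the product, each at its lowest located minimum. Then comes a -24.9 kcal/mol reaction energy at ωB97X-D/def2-TZVP//B3LYP-D3(BJ)/def2-SVP in the gas phase, in electronic energy, between the reactant and the product, each at its lowest located minimum. The series closes with a -25.6 kcal/mol reaction energy at ωB97X-D/6-311+G(d,p)//B3LYP-D3(BJ)/def2-SVP in the gas phase, in electronic energy, between the reactant and the product, each at its lowest located minimum.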